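At the reactant end of the path there are two molecules, and every bond is as drawn in them. The azide `C[N:4]=[N+:5]=[N-:2]` is a chain of three nitrogen atoms, N4, N5 and N2, with a methyl group on N4, a formal positive charge on N5 and a formal negative charge on N2. N2 is the terminal nitrogen and carries no substituent. The alkyne `C1COC(C[C:9]#[CH:8])O1` has its triple bond between C8 and C9. C8 is the terminal carbon and carries a hydrogen; C9 carries a methylene group, and that methylene group joins a five-membered ring holding two oxygen atoms. The product as drawn is `C[n:4]1[n:5][n:2][cH:8][c:9]1CC1OCCO1`.

Reading the drawings against each other gives the bonds that must form: N4-C9 and N2-C8. Every atom of both reactants stands in the product, and no atom is lost. The product holds a new five-membered ring, built from the three nitrogen atoms of the azide and both carbons of the triple bond. The methyl group on N4 and the side chain on C9 end up on neighbouring ring atoms, and C8 keeps its hydrogen. C9-C8, a triple bond in the alkyne, is a ring bond in the product. The ring with the two oxygen atoms is drawn alike on both sides. The step drawn here, read from left to right, is a 1,3-dipolar cycloaddition of an azide to an alkyne.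

What the drawings leave open is the course of the energy and of the two new bonds along the path. Two conventions apply from here on. What follows is electronic energy at B3LYP-D3(BJ)/def2-SVP in the gas phase, with each barrier counted from the complex of the two partners, wherever nothing else is named. Also, by bond order is meant the Wiberg bond order in the IAO basis, by charge the IAO charge.

On the climb, the atoms to watch are N4 and C9 on one side and N2 and C8 on the other. 26% into the stretch of the path in which the bonds change, the electronic energy at B3LYP-D3(BJ)/def2-SVP in the gas phase stands at 18.9 kcal/mol above the complex of the two partners; N4-C9 is 2.28 Å long (bond order 0.21), N2-C8 is 2.19 Å long (0.27). Where does the transition state lie? The transition state lies at 29% of the stretch of the path in which the bonds change. How high is that saddle point? The calculation gives a barrier of 19.0 kcal/mol above the complex of the two partners, in electronic energy at B3LYP-D3(BJ)/def2-SVP in the gas phase. Beside it stands a barrier of 23.8 kcal/mol above the complex of the two partners, in electronic energy at ωB97M-V/def2-TZVP//B3LYP-D3(BJ)/def2-SVP in the gas phase. How far have the two forming bonds come there? The two forming bonds have made 21% of their change in bond order at the transition state, on average: by that measure (under 40% early, over 60% late) it is early; where it lies on the way, in per cent of the stretch, is another measure. The path has a single stage.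

Beyond the saddle point, N4-C9 and N2-C8 are again the bonds to read. 77% into the stretch of the path in which the bonds change, the electronic energy at B3LYP-D3(BJ)/def2-SVP in the gas phase stands at 25.5 kcal/mol below the complex of the two partners; N4-C9 is 1.77 Å long (bond order 0.88), N2-C8 is 1.55 Å long (1.08). From the point at 77% of that stretch the energy has 46.7 kcal/mol yet to fall to the minimum at the product end of the path. The calculation arrives at a reaction energy of -72.2 kcal/mol between the minima at the two ends of the path, in electronic energy at B3LYP-D3(BJ)/def2-SVP in the gas phase.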